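The bonds to be made and broken are the first thing you read off this reaction: `CC(=O)[CH:8]=[N+:9]=[N-:7].COC[C:4]#[CH:5]>>COC[C:4]1=[CH:5][C@H:8](C(C)=O)[N:9]=[N:7]1`. As drawn, from left to right, this step is a 1,3-dipolar cycloaddition of a diazo compound to an alkyne. Which bonds have to be made? Two new bonds form, C8-C5 and N7-C4. And what breaks? No bond is drawn as breaking outright. Look at C8-N9: it drops to a single bond. C5-C4 is drawn triple on the left and double on the right. Now count the atoms of the product: C4, C5, C8, N9 and N7 make a ring of five. The methoxymethyl group stays on C4 and the acetyl group stays on C8.

Between the two sides you meet a saddle point, where the reacting atoms form a ring of five atoms and the carbonyl group on C8 is s-trans, its oxygen on the side of its bond to C8 away from the double bond C8-N9. The saddle point and the minima on both sides were optimised at B3LYP-D3(BJ)/def2-SVP, and every other level you meet here is a single point on those geometries. So ask yourself two things. How high is the barrier? And how far does that number differ from level to level?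

The level is B3LYP-D3(BJ)/def2-SVP in the gas phase, the energies are given in electronic energy and a barrier is counted from the separated molecules, unless something else is named. The calculation gives a 13.0 kcal/mol barrier at B3LYP-D3(BJ)/def2-SVP in the gas phase, in electronic energy, above the separated molecules. What do the other levels say? Next comes a 12.0 kcal/mol barrier at PBE0-D3(BJ)/def2-SVP//B3LYP-D3(BJ)/def2-SVP in the gas phase, in electronic energy, above the separated molecules. The step also carries a 15.7 kcal/mol barrier at B3LYP-D3(BJ)/def2-TZVP//B3LYP-D3(BJ)/def2-SVP in the gas phase, in electronic energy, above the separated molecules. A further single point yields an 18.4 kcal/mol barrier at M06-2X/def2-TZVP//B3LYP-D3(BJ)/def2-SVP in the gas phase, in electronic energy, above the separated molecules. The final single point returns a 16.6 kcal/mol barrier at ωB97M-V/def2-TZVP//B3LYP-D3(BJ)/def2-SVP in the gas phase, in electronic energy, above the separated molecules.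

Now the reaction energies, in the same order. You start from a reaction energy of -47.9 kcal/mol at B3LYP-D3(BJ)/def2-SVP in the gas phase, in electronic energy, between the separate, relaxed molecules of the two sides. Next stands a reaction energy of -56.8 kcal/mol at PBE0-D3(BJ)/def2-SVP//B3LYP-D3(BJ)/def2-SVP in the gas phase, in electronic energy, between the separate, relaxed molecules of the two sides. The step then shows a reaction energy of -41.6 kcal/mol at B3LYP-D3(BJ)/def2-TZVP//B3LYP-D3(BJ)/def2-SVP in the gas phase, in electronic energy, between the separate, relaxed molecules of the two sides. Another single point brings a reaction energy of -45.0 kcal/mol at M06-2X/def2-TZVP//B3LYP-D3(BJ)/def2-SVP in the gas phase, in electronic energy, between the separate, relaxed molecules of the two sides. The final one returns a reaction energy of -50.2 kcal/mol at ωB97M-V/def2-TZVP//B3LYP-D3(BJ)/def2-SVP in the gas phase, in electronic energy, between the separate, relaxed molecules of the two sides.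

How far apart do the barriers stand, then? Take the levels in the order you have just followed. Set against B3LYP-D3(BJ)/def2-SVP, PBE0-D3(BJ)/def2-SVP//B3LYP-D3(BJ)/def2-SVP moves the barrier, counted from the separated molecules, by 1.0 kcal/mol: the two values count as about the same; both barriers are in electronic energy in the gas phase. On the next one, set against B3LYP-D3(BJ)/def2-SVP, B3LYP-D3(BJ)/def2-TZVP//B3LYP-D3(BJ)/def2-SVP raises the barrier, counted from the separated molecules, by 2.7 kcal/mol; both barriers are in electronic energy in the gas phase. Moving on, set against B3LYP-D3(BJ)/def2-SVP, M06-2X/def2-TZVP//B3LYP-D3(BJ)/def2-SVP raises the barrier, counted from the separated molecules, by 5.4 kcal/mol; both barriers are in electronic energy in the gas phase. And for the final single point, set against B3LYP-D3(BJ)/def2-SVP, ωB97M-V/def2-TZVP//B3LYP-D3(BJ)/def2-SVP raises the barrier, counted from the separated molecules, by 3.6 kcal/mol; both barriers are in electronic energy in the gas phase.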